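A first look at the structures should suggest one event running through the whole cage. The step as drawn is `C[C@@H]1[C@@H](C)[C@H:4]2[CH:7]=[CH:5][C@@H:6]1[N:9]=[N:2]2>>C[C@@H]1[C@@H](C)[CH:4]=[CH:7][CH:5]=[CH:6]1.[N:9]#[N:2]`. As drawn, from left to right, this step is a retro-Diels-Alder loss of dinitrogen from the bridged adduct of an azine and an alkene or allene.

On the left side a six-membered carbon ring holds two neighbouring methyl-bearing carbons, the bridgeheads C4 and C6, and the alkene carbons C7 and C5. C4 is bonded to C7, C7 is double-bonded to C5, and C5 is joined to C6. The nitrogen atoms N9 and N2 span the ring as a double-bonded bridge, with N9 on C6 and N2 on C4. On the right side that bridge has left as dinitrogen, and the carbon ring remains with both methyl groups in place. Two bonds break, C6-N9 and N2-C4. N9-N2 rises to a triple bond. C6-C5 and C4-C7 each rise to a double bond, and C7-C5 drops to a single bond.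

The forecaster reasoned that C4 and C6 stood alike as bridgehead methines. Nothing in the substitution should favour one carbon-nitrogen bond over the other. The two bonds should therefore reach one common length at the transition state. The forecaster judged the driving force large. It reasoned that dinitrogen was extremely stable and that the product diene was conjugated. The forecaster concluded that a strongly exothermic step of this type should pass an early transition state. It guessed a definite height for the barrier and a definite common length for the two bonds.

The calculation starts from the cage itself. The optimised reactant has C6-N9 at 1.52 Å at the reactant end of the path and N2-C4 at 1.52 Å. The route to the products comes next. The path has a single stage, and its saddle point carries a single imaginary frequency of 501i cm-1. The two breaking bonds are the natural place to look there. The optimised saddle point has C6-N9 at 1.83 Å at the transition state; the forecast of 2.05 Å for C6-N9 was 0.22 Å too long. The other carbon-nitrogen bond comes in with N2-C4 at 1.82 Å; the forecast of 2.05 Å for N2-C4 was 0.23 Å too long.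

Attention now passes from distances to the electrons. By bond order is meant the Wiberg bond order in the IAO basis, by charge the IAO charge, at B3LYP-D3(BJ)/def2-SVP. The bridge atom N9 has a charge of -0.11 e on N9 at the reactant end of the path and a charge of -0.08 e on N9 at the transition state. The bridgehead C6 has a charge of -0.06 e on C6 at the reactant end of the path and a charge of -0.07 e on C6 at the transition state. How far has each bond travelled at the saddle point? The breaking pair shows C6-N9 with a bond order of 0.59 and N2-C4 with a bond order of 0.59. The carbon frame shows C6-C5 with a bond order of 1.25, C4-C7 with a bond order of 1.25 and C7-C5 with a bond order of 1.59. The nitrogen bridge has N9-N2 with a bond order of 2.32. On average the two breaking bonds stand at 37% of their change in bond order, and at the transition state, C6-N9 and N2-C4 are about equally far along. As for the position of the saddle point on the path, the blind forecast that the transition state would be early holds: the transition state is early.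

What remains is the energy of the step. Unless something else is named, an energy here is an electronic energy at ωB97M-V/def2-TZVP on geometries from B3LYP-D3(BJ)/def2-SVP in the gas phase and a barrier is counted from the reactant at its lowest located minimum. The step as a whole has a reaction energy that comes to -37.4 kcal/mol in electronic energy between the separate, relaxed molecules of the two sides at ωB97M-V/def2-TZVP//B3LYP-D3(BJ)/def2-SVP in the gas phase. Continuum treatment of the surroundings enters as well. Going from the gas phase to the SMD (solvation model based on density) continuum model of toluene at B3LYP-D3(BJ)/def2-SVP, in electronic energy, raises the barrier, counted from the reactant at its lowest located minimum, by 1.1 kcal/mol. Going from the gas phase to the SMD (solvation model based on density) continuum model of acetonitrile at B3LYP-D3(BJ)/def2-SVP, in electronic energy, raises the barrier, counted from the reactant at its lowest located minimum, by 2.3 kcal/mol. The height of the climb itself comes last. On the geometries optimised at B3LYP-D3(BJ)/def2-SVP, the saddle point's and those of the minima on both sides, the barrier in electronic energy above the reactant at its lowest located minimum in the gas phase comes to 6.8 kcal/mol at B3LYP-D3(BJ)/def2-SVP, 6.4 kcal/mol at B3LYP-D3(BJ)/6-31G(d), 9.0 kcal/mol at M06-2X/def2-TZVP, 11.8 kcal/mol at ωB97X-D/def2-SVP and 10.2 kcal/mol at ωB97M-V/def2-TZVP. The blind forecast of 30.0 kcal/mol for the barrier in electronic energy above the reactant at its lowest located minimum at ωB97M-V/def2-TZVP//B3LYP-D3(BJ)/def2-SVP in the gas phase was 19.8 kcal/mol too high.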